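Straight off the drawing of `CC(=O)[N-:6]/[N+:9](C)=[N:1]/C.C[C:2]#[C:3]CC#N>>CC(=O)[N:6]1[N:9](C)[N:1](C)[C:3](CC#N)=[C:2]1C`: an acetyl group sits on N6, methyl groups sit on N9 and N1, another methyl group sits on C2, and a methylene carrying a cyano group sits on C3.

As drawn, from left to right, this step is a 1,3-dipolar cycloaddition of an azimine to an alkyne.

Note to self on the azimine: it is a chain of three nitrogens, N6, N9 and N1. N6 bears the formal negative charge, N9 bears the formal positive charge, and N9 is double-bonded to N1. The alkyne has its triple bond between C2 and C3, and neither carbon carries a hydrogen. Two bonds form: N1-C3 joins one end of the nitrogen chain to one alkyne carbon, and N6-C2 joins the other end to the other alkyne carbon. N1-N9 drops to a single bond. C3-C2 is a double bond in the product. The product as drawn carries no formal charges, and its ring has five atoms.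

All barriers rest on electronic energies from B3LYP-D3(BJ)/def2-SVP; barriers are heights above the separated molecules; every structure stays as optimised in the gas phase; a solvent model changes the energy alone.

For this step the calculation gives a barrier of 3.8 kcal/mol in the gas phase and of 9.4 kcal/mol in a conductor-like polarizable continuum model of acetonitrile, a shift of +5.6 kcal/mol with the change of medium.

Looking at all 406 counted steps of this class, eight of ten shifts lie from +1.4 kcal/mol to +5.9 kcal/mol, around a median of +3.6 kcal/mol; this step belongs to those counted and lies within that span.

If a further step of this class is in question, add 3.6 kcal/mol to its barrier in the gas phase to estimate the one in the conductor-like model of acetonitrile; the margin on that is 2.3 kcal/mol, the span's greatest distance from the median; the margin speaks of the shift alone and leaves open whether the continuum model is right; more than half of the median shift is margin here (2.3 kcal/mol of 3.6 kcal/mol): the direction carries to a further step, the size much less so.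

Worked through for this step, 3.8 kcal/mol plus 3.6 kcal/mol equals 7.4 kcal/mol, and the calculation in the conductor-like model of acetonitrile has 9.4 kcal/mol, and that leaves 2.0 kcal/mol, inside the margin; without the 3.6 kcal/mol of the rule the gap is 5.6 kcal/mol.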